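Start with `[H]/[O+]=[N:2]\C(=C)[N:7]([CH:9]=C)[CH2-:8]`. N7 carries three carbon groups: the methylene end C8, drawn with a negative charge, the vinyl carbon C9, and the carbon of a central alkene unit. That same central carbon also holds N2, which is drawn doubly bonded to a protonated, positively charged oxygen. N2 and N7 are thus separated by one carbon atom, and C9 sits on N7.

What must happen to reach `C=C([N:2](O)[CH:9]=C)[N:7]=[CH2:8]`? The vinyl group changes its nitrogen. N2-C9 forms and C9-N7 breaks, in the same step. In the product N2 bears the hydroxyl group, the vinyl group and the central carbon, and both formal charges are gone. C8-N7 rises to a double bond, which leaves N7 as an imine nitrogen with a terminal methylene group.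

How is the cost of this vinyl shift to be counted? The saddle point and the minima on both sides of it were optimised at B3LYP-D3(BJ)/def2-SVP; every other level is a single point on those geometries. For what comes next, energies are given in electronic energy at B3LYP-D3(BJ)/def2-SVP in the gas phase, unless something else is named, and a barrier is counted from the minimum at the reactant end of the path.

How high is the barrier at the geometry's own level? The path from the reactant minimum to the saddle point has a 28.4 kcal/mol barrier in electronic energy above the minimum at the reactant end of the path at B3LYP-D3(BJ)/def2-SVP in the gas phase.

What do the other levels give for the same saddle point? Leaving out the dispersion term yields a 27.8 kcal/mol barrier in electronic energy above the minimum at the reactant end of the path at B3LYP/def2-SVP//B3LYP-D3(BJ)/def2-SVP in the gas phase. Next in the row stands a 25.9 kcal/mol barrier in electronic energy above the minimum at the reactant end of the path at M06-2X/def2-TZVP//B3LYP-D3(BJ)/def2-SVP in the gas phase. The remaining level returns a 23.9 kcal/mol barrier in electronic energy above the minimum at the reactant end of the path at ωB97M-V/def2-TZVP//B3LYP-D3(BJ)/def2-SVP in the gas phase.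

Where does the path end in energy? For the geometry's own level the calculation finds a -36.3 kcal/mol reaction energy in electronic energy between the minima at the two ends of the path at B3LYP-D3(BJ)/def2-SVP in the gas phase. The single points come in the same order of levels: a -36.6 kcal/mol reaction energy in electronic energy between the minima at the two ends of the path at B3LYP/def2-SVP//B3LYP-D3(BJ)/def2-SVP in the gas phase, then a -39.6 kcal/mol reaction energy in electronic energy between the minima at the two ends of the path at M06-2X/def2-TZVP//B3LYP-D3(BJ)/def2-SVP in the gas phase. The row closes with a -40.9 kcal/mol reaction energy in electronic energy between the minima at the two ends of the path at ωB97M-V/def2-TZVP//B3LYP-D3(BJ)/def2-SVP in the gas phase.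

How far does each barrier stand from that of the geometry's own level? For the dispersion term, at B3LYP-D3(BJ)/def2-SVP, in electronic energy, the D3(BJ) dispersion term moves the barrier, counted from the minimum at the reactant end of the path, by 0.6 kcal/mol, which counts as about the same. For the second of the levels, in electronic energy in the gas phase, the change from B3LYP-D3(BJ)/def2-SVP to M06-2X/def2-TZVP//B3LYP-D3(BJ)/def2-SVP lowers the barrier, counted from the minimum at the reactant end of the path, by 2.5 kcal/mol. And for the third, in electronic energy in the gas phase, the change from B3LYP-D3(BJ)/def2-SVP to ωB97M-V/def2-TZVP//B3LYP-D3(BJ)/def2-SVP lowers the barrier, counted from the minimum at the reactant end of the path, by 4.5 kcal/mol.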